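The reactant `CCOC(=O)/[CH:7]=[CH:2]\[CH2:3][N:5]=[N+:8]=[N-:6]` carries an azide group on the methylene carbon C3, bound through N5, with N8 at its centre and N6 at its free end. C3 sits next to C2, and C2 is joined by a double bond to C7, which bears the ethyl ester group and one hydrogen. In the product `CCOC(=O)[C@@H:7]([CH:2]=[CH2:3])[N:6]=[N+:8]=[N-:5]`, the azide group stands on C7, bound through N6, beside the ester group, and C2 and C3 make up a vinyl group. The bond N6-C7 forms and N5-C3 breaks in the same step. C3-C2 rises to a double bond, and C2-C7 drops to a single bond. N5 becomes the free end of the azide group, and C7 now holds four different substituents.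

As drawn, from left to right, this step is a [3,3]-sigmatropic shift of an allylic azide (Winstein rearrangement).

What, then, is the barrier of this step? From which point is it counted, and how far does the number move when the geometries stay put and only the level of the energy changes?

The answer needs a convention, and here energies are given in electronic energy at ωB97M-V/def2-TZVP//B3LYP-D3(BJ)/def2-SVP in the gas phase, unless something else is named, and a barrier is counted from the reactant at its lowest located minimum. The saddle point has the s-cis shape: the oxygen of the carbonyl group on C7 stands on the same side of its bond to C7 as the double bond C2-C7. The calculation assigns this saddle point a barrier in electronic energy above the reactant at its lowest located minimum at ωB97M-V/def2-TZVP//B3LYP-D3(BJ)/def2-SVP in the gas phase that comes to 28.5 kcal/mol.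

One molecule reacts here, so no complex of two partners enters the count. The path has a zero of its own all the same, the minimum at its reactant end. From that minimum the count arrives at a barrier in electronic energy above the minimum at the reactant end of the path at ωB97M-V/def2-TZVP//B3LYP-D3(BJ)/def2-SVP in the gas phase that comes to 28.5 kcal/mol.

The next variable is the level of theory, on unchanged geometries. On the geometries optimised at B3LYP-D3(BJ)/def2-SVP, the saddle point's and those of the minima on both sides, the barrier in electronic energy above the reactant at its lowest located minimum in the gas phase comes to 26.7 kcal/mol at B3LYP-D3(BJ)/def2-SVP, 24.6 kcal/mol at B3LYP-D3(BJ)/def2-TZVP, 29.0 kcal/mol at M06-2X/6-31G(d) and 28.5 kcal/mol at ωB97M-V/def2-TZVP. The geometries' own level serves as the reference for two shifts. On that reference, going from B3LYP-D3(BJ)/def2-SVP to B3LYP-D3(BJ)/def2-TZVP//B3LYP-D3(BJ)/def2-SVP, in electronic energy in the gas phase, lowers the barrier, counted from the reactant at its lowest located minimum, by 2.1 kcal/mol. In the second comparison, going from B3LYP-D3(BJ)/def2-SVP to M06-2X/6-31G(d)//B3LYP-D3(BJ)/def2-SVP, in electronic energy in the gas phase, raises the barrier, counted from the reactant at its lowest located minimum, by 2.3 kcal/mol.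

That leaves where the step leads: to the azide on C7, `C=C[C@@H](N=[N+]=[N-])C(=O)OCC`. The step has a 2.6 kcal/mol reaction energy in electronic energy between the minima at the two ends of the path at ωB97M-V/def2-TZVP//B3LYP-D3(BJ)/def2-SVP in the gas phase. The geometries' own level gives a 4.9 kcal/mol reaction energy in electronic energy between the minima at the two ends of the path at B3LYP-D3(BJ)/def2-SVP in the gas phase.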